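What margin do I keep when I carry the barrier of this step over to a further step of its class?

Start where the bonds change: at the saddle point the reacting atoms form a ring of five atoms, and this reaction as drawn supplies them: `[N-:7]=[N+:3]=[O:4].Fc1ccc([C:6]#[CH:5])cc1>>Fc1ccc(-[c:6]2[n:7][n:3][o:4][cH:5]2)cc1`.

The step drawn here, read from left to right, is a 1,3-dipolar cycloaddition of nitrous oxide to an alkyne.

Nitrous oxide, `[N-:7]=[N+:3]=[O:4]`, is an open chain of three atoms, with N3 in the middle between N7 and O4. It is drawn with a double bond on each side of N3, a formal positive charge on N3 and a formal negative charge on N7. The alkyne, `Fc1ccc([C:6]#[CH:5])cc1`, is terminal: C5 carries a hydrogen, and C6 carries a benzene ring with a fluorine para to the point of attachment. Each end of the chain takes one alkyne carbon. The new bond O4-C5 forms at the oxygen end, and the new bond N7-C6 forms at the nitrogen end. O4-N3 drops to a single bond, and the triple bond C5-C6 drops to a double bond. The product, `Fc1ccc(-[c:6]2[n:7][n:3][o:4][cH:5]2)cc1`, is new by the ring that these two bonds close: C5 now bears O4 and its hydrogen, and C6 bears N7 and the fluorophenyl ring.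

Measured from the separated molecules, the two barriers share one level, B3LYP-D3(BJ)/def2-SVP, which also gave geometries and harmonic frequencies; each gas counts as ideal, 1 atm, 298.15 K; in this class two molecules meet at the saddle point. A free energy of activation holds more than the electronic barrier: the changes in zero-point energy and thermal enthalpy, and the entropy change times minus the temperature. This step's barrier goes from 24.4 kcal/mol in electronic energy to 34.6 kcal/mol in free energy: by +10.2 kcal/mol. By itself the entropy term is +10.1 kcal/mol: two molecules that moved freely are one unit at the saddle point, and that motion is now vibration. A median correction of +11.0 kcal/mol comes from 119 counted steps of the class; the range +10.5 kcal/mol to +12.3 kcal/mol covers four of five; the step told here lies under that range. The electronic barrier of a further step, raised by 11.0 kcal/mol, estimates the barrier in free energy; the margin, 1.3 kcal/mol, was enough for at least four in five counted steps. Here: 35.4 kcal/mol by the sum, 34.6 kcal/mol by the calculation: 0.8 kcal/mol apart, inside the margin; the margin is the longer of that range's two sides from the median, so a step beyond the end nearer the median can still lie inside it.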